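Student: When nitrous oxide adds across this acetoxy acrylate, what happens along the way to the ring, and how high is the climb?

Tutor: Let us start with what the drawings show. One partner is `[N-:4]=[N+:9]=[O:5]`, a chain of three atoms with N4 at one end, O5 at the other end and N9 in the middle. As drawn, N4 carries the negative formal charge and N9 the positive one. The other partner is `COC(=O)[C:1](OC(C)=O)=[CH2:7]`, an alkene whose two carbons look quite different. C7 is a plain methylene end with only hydrogens on it. C1 bears two groups: a methyl ester, attached through its carbonyl carbon, and an acetoxy group, attached through oxygen.

The product is `COC(=O)[C@:1]1(OC(C)=O)[O:5][N:9]=[N:4][CH2:7]1`. Its ring has five members: C1, O5, N9, N4 and C7. Reading reactants against product, two bonds form. These are O5-C1, a new bond at the carbon with the two groups, and N4-C7, a new bond at the methylene end. C1-C7 and N9-O5 each drop to a single bond. C1 ends up with four different neighbours, so it becomes a stereocentre. The reacting atoms at the transition state make a ring of five atoms, with the methyl ester's carbonyl group s-cis to C1-C7.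

That leaves three questions. Where on the path does the transition state lie? Do the two new bonds close together or one after the other? How high is the barrier?

Two conventions are needed for the answers. On the energies, the level is B3LYP-D3(BJ)/def2-SVP in the gas phase and the energies are given in electronic energy, unless something else is named; a barrier is counted from the complex of the two partners. On the bonding, the charges are IAO charges and the bond orders are of Wiberg's kind, in the IAO basis.

Now walk along the path from the reactant end and stop at the top. What to look at there is the pair of contacts, one at each end of the three-atom chain. In the calculation, at 42% of the stretch of the path in which the bonds change the electronic energy at B3LYP-D3(BJ)/def2-SVP in the gas phase is 30.0 kcal/mol above the complex of the two partners, with O5-C1 at 2.18 Å (bond order 0.26), N4-C7 at 1.89 Å (0.51). This point is the saddle point itself, and the transition state lies at 42% of the stretch of the path in which the bonds change.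

Set the two contacts at that point side by side, and the question of sequence comes up. The computed path settles it: along the path O5-C1 lags behind N4-C7.

The height of that point is the barrier, and the optimised structures yield a barrier in electronic energy above the complex of the two partners at B3LYP-D3(BJ)/def2-SVP in the gas phase that comes to 30.0 kcal/mol. A single-point energy on the same geometries gives a barrier in electronic energy above the complex of the two partners at ωB97M-V/def2-TZVP//B3LYP-D3(BJ)/def2-SVP in the gas phase that comes to 34.6 kcal/mol.

Next, go on to the product end of the stretch. Look again at the same two contacts, now as edges of the ring, and at the energy that remains. Close to the end, at 99% of the stretch of the path in which the bonds change the electronic energy at B3LYP-D3(BJ)/def2-SVP in the gas phase is 3.6 kcal/mol above the complex of the two partners, with O5-C1 at 1.50 Å (bond order 0.87), N4-C7 at 1.47 Å (0.98).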